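The bonds to watch in `c1cc(ccc1)O[C@@H]1C(=O)N(c2cc(c(OC)c(OC)c2)OC)[C@@H]1c1[c:5]c(c(OC)cc1N)OC[CH:6]=[CH2:3]>>c1(OC)c2OC[C@H:6]([c:5]2c(c(N)c1)[C@@H]1[C@@H](C(N1c1cc(OC)c(c(OC)c1)OC)=O)Oc1ccccc1)[CH2:3]` are C6-C5 and C3-C6. C6-C5 forms, joining C5, the radical carbon of the arene, to C6, the inner alkene carbon of the allyl group. C3-C6 becomes single, which leaves C3 as a radical methylene end outside the new ring. In kind, the step is a closure of a five-membered ring by an aryl radical at an allyl group. One ring neighbour of C5 bears the allyloxy oxygen, and the other bears the lactam ring; beyond these stand a methoxy group and an amino group. The lactam ring carries a phenoxy group and, on nitrogen, a trimethoxyphenyl group; neither is bonded to C5, C6 or C3. In the product the new ring contains C5, C6, the methylene carbon next to oxygen, that oxygen and the arene carbon bonded to it. How close do C5 and C6 stand at the saddle point? And does C3-C6 there look like the double bond of the reactant or like the single bond of the product? The reactant has C3-C6 at 1.32 Å at the start of the path. The transition state shows a C6-C5 distance of 2.36 Å in the transition structure and a C3-C6 distance of 1.34 Å in the transition state. The product has a C6-C5 separation of 1.53 Å at the path's product end and a C3-C6 distance of 1.48 Å in the path's last minimum. Two questions remain: what is the barrier, and where does the step finish? For the energies, barriers start from the starting minimum, in gas-phase free energy (Grimme's treatment of low modes, 298 K, 1 atm). Behind energies and coordinates stands a neural network potential, OrbMol v2. The ring closure has a 2.2 kcal/mol barrier. For the whole step the calculation shows a reaction energy that comes to -32.0 kcal/mol from the first minimum to the last. The path was traced from a single starting conformer. The potential approximates ωB97M-V in def2-TZVPD.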